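The forecaster had the drawn structures, the bonds that change, the level and medium of the calculation, and the question asked. It had no energy, no distance and no bond order from the calculation. It could not see how long any bond becomes at the transition state, how much of each bond remains there, or how high the climb is.

The step as drawn is `F[C:2]1=[C:8](c2ncco2)[O:4][C:9](=[O:5])[C:7]1=[O:10]>>[O+:5]#[C-:9].F[C:2]([C:8](c1ncco1)=[O:4])=[C:7]=[O:10]`.

As drawn, from left to right, this step is a loss of carbon monoxide from a furan-2,3-dione to an alpha-oxoketene.

Start with the ring. It has five atoms: C2, C8, O4, C9 and C7. C2 carries the fluorine and C8 carries the oxazole ring. C9 carries the carbonyl oxygen O5, and C7 carries the carbonyl oxygen O10. C2 and C8 share the one double bond of the ring. Two bonds break, O4-C9 and C9-C7, and both of them belong to C9. That carbon leaves with O5 as carbon monoxide, `[C-]#[O+]`. What stays behind is the open chain `[O:10]=[C:7]=[C:2](F)[C:8](=[O:4])c1ncco1`. In that chain C2-C8 drops to a single bond, O4-C8 rises to a double bond, and C7-C2 rises to a double bond, while in the departing carbon monoxide C9-O5 rises to a triple bond. The oxazole ring keeps its drawing from one side to the other.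

The forecaster judged the two breaking bonds to be unlike. It thought the carbon-carbon bond between the two carbonyl carbons weak, and it expected the growing ketene to pull that bond apart. The forecaster reasoned that the carbon-oxygen bond was an ester link that would resist breaking. At the top of the path it expected the carbon-carbon bond to be well stretched, while it expected the carbon-oxygen bond to have lengthened only moderately. The forecaster guessed a figure for each of these two distances. It reasoned that loss of carbon monoxide would be uphill and that the top of the path would repay the lost ring bonding only in part. The forecaster guessed a figure for the barrier from that. The forecaster pictured a central transition state.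

Now the real geometry, beginning with the closed ring. The optimised ring has an O4-C9 distance of 1.39 Å at the reactant end of the path and a C9-C7 distance of 1.56 Å.

The climb then opens the ring, and the calculation shows an O4-C9 distance of 2.26 Å at the transition state. The forecast of 1.70 Å for O4-C9 came out 0.56 Å too short. The other bond to C9 comes to a C9-C7 distance of 2.25 Å. The forecast of 2.05 Å for C9-C7 came out 0.20 Å too short.

Distances alone leave open how much of each bond remains. For that question, the charges are IAO charges and the bond orders are of Wiberg's kind, in the IAO basis, at B3LYP-D3(BJ)/def2-SVP. The two breaking bonds show a bond order of 0.15 for O4-C9 at the transition state and a bond order of 0.24 for C9-C7. The departing carbon and its oxygen show a bond order of 2.46 for C9-O5. In the part that stays, the computed structure has a bond order of 1.64 for O4-C8, a bond order of 1.44 for C7-C2 and a bond order of 1.13 for C2-C8. The ketene end has a bond order of 2.03 for C7-O10.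

Charge moves along the way as well. The departing carbon goes from 0.47 e on C9 at the reactant end of the path to 0.23 e on C9 at the transition state. The ring oxygen goes from -0.29 e on O4 at the reactant end of the path to -0.40 e on O4 at the transition state. The carbon that becomes part of the ketene goes from 0.27 e on C7 at the reactant end of the path to 0.42 e on C7 at the transition state.

How far has each breaking bond come? O4-C9 stands at 86% of its change in bond order, and C9-C7 stands at 73% of its change in bond order. On average the two breaking bonds stand at 80% of their change in bond order.

That brings up the look of the transition state. The blind forecast that the transition state would be central does not hold: this is a late transition state.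

The energy of the step remains. The setting, unless another is named: electronic energy, PBE0-D3(BJ)/def2-TZVP//B3LYP-D3(BJ)/def2-SVP, the gas phase, with a barrier measured from the minimum at the reactant end of the path. Taking the ring apart comes with a reaction energy of 32.7 kcal/mol at PBE0-D3(BJ)/def2-TZVP//B3LYP-D3(BJ)/def2-SVP in the gas phase, in electronic energy, between the minima at the two ends of the path. The climb to the transition state comes out as a 40.3 kcal/mol barrier at PBE0-D3(BJ)/def2-TZVP//B3LYP-D3(BJ)/def2-SVP in the gas phase, in electronic energy, above the minimum at the reactant end of the path. The blind forecast of 32.0 kcal/mol for the barrier in electronic energy above the minimum at the reactant end of the path at PBE0-D3(BJ)/def2-TZVP//B3LYP-D3(BJ)/def2-SVP in the gas phase came out 8.3 kcal/mol too low. On the same geometries the more reliable ωB97M-V/def2-TZVP gives this step a barrier of 32.7 kcal/mol and a reaction energy of +20.9 kcal/mol.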